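Question: how does the ring of `O[CH:6]1[CH:2]=[N:4][CH2:9]1` open to `C=N/C=C/O`, where on the path does the transition state lie, and how high is the barrier?

The reacting atoms C6, C2, N4 and C9 form a ring of four atoms, and every bond that changes lies in it. With labels, the reactant is `O[CH:6]1[CH:2]=[N:4][CH2:9]1` and the product is `O/[CH:6]=[CH:2]/[N:4]=[CH2:9]`. In the reactant C6 carries the hydroxyl group and is joined to C2 on one side and to the methylene carbon C9 on the other. C2 is doubly bonded to N4, and N4 is singly bonded to C9. The product is an open chain that runs from C6 through C2 and N4 to C9. Reading one drawing against the other gives the list of changes. C6-C9 breaks. C6-C2 rises to a double bond. C2-N4 drops to a single bond. C9-N4 rises to a double bond. The hydroxyl group stays on C6 throughout, and no atom leaves the molecule.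

Three things remain open. How long is C6-C9 at successive points of the path, and what is left of it there? Where in the stretch of bond change does the transition state stand? How high is the climb?

Two conventions come before any number. For the energies, energies are given in electronic energy at B3LYP-D3(BJ)/def2-SVP in the gas phase, unless something else is named, and a barrier is counted from the minimum at the reactant end of the path. For the bonds, by bond order is meant the Wiberg bond order in the IAO basis, by charge the IAO charge.

The bond to watch is C6-C9, the only one that is cut. At a point on the reactant side of the path the calculation finds this: 23% into the stretch of the path in which the bonds change, the electronic energy at B3LYP-D3(BJ)/def2-SVP in the gas phase stands at 16.7 kcal/mol above the minimum at the reactant end of the path; C6-C9 is 1.87 Å long (bond order 0.81).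

The next thing to ask is where the top of the path stands. According to the computed path, the transition state lies at 48% of the stretch of the path in which the bonds change. As for the cut bond itself, C6-C9 is half changed at 50% of that stretch. On the character of the saddle point, judged by how far the bond changes have come, the transition state is central. Is there any resting point between the two ends? On this, the path has a single stage.

Now the height of the climb. The path's own top corresponds to a barrier in electronic energy above the minimum at the reactant end of the path at B3LYP-D3(BJ)/def2-SVP in the gas phase that comes to 24.2 kcal/mol. A single-point energy on the same geometries yields a barrier in electronic energy above the minimum at the reactant end of the path at ωB97M-V/def2-TZVP//B3LYP-D3(BJ)/def2-SVP in the gas phase that comes to 28.2 kcal/mol.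

What remains is the product end of the stretch, where the question is what separates C6 from C9 in the opened chain and where the energy stands. There, 100% into the stretch of the path in which the bonds change, the electronic energy at B3LYP-D3(BJ)/def2-SVP in the gas phase stands at 4.1 kcal/mol above the minimum at the reactant end of the path; C6-C9 is 2.50 Å long (bond order 0.13).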